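Look at what sits on the reacting atoms in `O=[c:6]1[o:9][c:3](-c2ccc(Cl)s2)[n:8][s:7]1>>O=[C:6]=[O:9].Clc1ccc([C:3]#[N+:8][S-:7])s1`: C3 carries a chlorothiophene ring, and C6 carries a carbonyl oxygen outside its own ring. The step drawn here, read from left to right, is a loss of carbon dioxide from a 1,3,4-oxathiazol-2-one to a nitrile sulfide.

What is the molecule on the left? It is a ring of five atoms with a thiophene ring attached. Which neighbours does each reacting atom have? C6 is bonded to O9 and S7 as well as to its carbonyl oxygen, while C3 is bonded to O9 and N8 as well as to a thiophene carbon. That thiophene carbon stands next to the thiophene sulfur, and the chlorine sits on the other carbon next to that sulfur. What do you find on the right? You have two molecules. One is carbon dioxide, made of C6, O9 and the carbonyl oxygen. The other is the nitrile sulfide, where the chlorothiophene bears a chain of C3, N8 and S7, with a formal positive charge on N8 and a formal negative charge on S7. Which bonds are gone? C3-O9 breaks and S7-C6 breaks. Which are new? You will find no bond between two atoms that were apart on the left. C6-O9 is drawn as a double bond on the right, and C3-N8 as a triple bond.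

One set of geometries, optimised at B3LYP-D3(BJ)/def2-SVP, serves both levels; the comparison is of electronic energies in the gas phase; each reaction energy is taken between the separate, relaxed molecules of the two sides. From B3LYP-D3(BJ)/def2-SVP to B3LYP-D3(BJ)/def2-TZVP this step's reaction energy goes from 13.6 kcal/mol to 11.3 kcal/mol; the shift is -2.3 kcal/mol. In this class, with 261 steps counted, the shift has a median of -2.9 kcal/mol, eight of ten from -3.2 kcal/mol to -2.2 kcal/mol; among those counted, this step lies inside that span. Given a further step of the class, its reaction energy at B3LYP-D3(BJ)/def2-SVP less 2.9 kcal/mol stands for the one at B3LYP-D3(BJ)/def2-TZVP, with a margin of 0.7 kcal/mol, that span's farthest reach from its median; the margin is on the shift between the two levels alone, not on how accurate either level is. Applied to this step, the rule turns 13.6 kcal/mol into 10.7 kcal/mol (less 2.9 kcal/mol); at B3LYP-D3(BJ)/def2-TZVP the calculation gives 11.3 kcal/mol, 0.6 kcal/mol away, inside the margin. This step's reaction energy is better taken from ωB97M-V/def2-TZVP, which on the same geometries gives +22.6 kcal/mol.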